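`C[C:9]1([C:6](=O)c2ccccn2)[CH:2]=[CH:1][CH:3]=[CH:7]1`

One bond has to be made, C6-C2, and one has to be broken, C6-C9. The carbon that changes partners is C6, the carbonyl carbon of an acyl group that also carries a pyridyl ring. The reaction as drawn is `C[C:9]1([C:6](=O)c2ccccn2)[CH:2]=[CH:1][CH:3]=[CH:7]1>>C[C:9]1=[CH:7][CH:3]=[CH:1][C@@H:2]1[C:6](=O)c1ccccn1`. As drawn, from left to right, this step is a [1,5]-sigmatropic shift of an acyl group around a cyclopentadiene ring.

Start with the reactant. Its five-membered ring consists of C9, C2, C1, C3 and C7. C9 is the saturated ring carbon: it bears a methyl group and the acyl group, and its ring neighbours are C2 and C7. The ring double bonds are drawn between C2 and C1 and between C3 and C7. In the product, the acyl group stands on C2, which also carries a hydrogen, and C9 keeps its methyl group. C2 and C9 are ring neighbours, so the acyl group moves by one ring position. The drawing also asks for a change within the ring: C2-C1 and C3-C7 drop to single bonds, and C9-C7 and C1-C3 rise to double bonds. The carbonyl group and the pyridyl ring are drawn alike on both sides.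

For what follows, the level is B3LYP-D3(BJ)/def2-SVP in the gas phase, the energies are given in electronic energy and a barrier is counted from the minimum at the reactant end of the path, unless something else is named. Throughout, by bond order is meant the Wiberg bond order in the IAO basis.

The atoms to look at along the path are C6 and the two ring carbons between which it moves, C9 and C2. 25% of the way along the stretch of the path in which the bonds change, the electronic energy at B3LYP-D3(BJ)/def2-SVP in the gas phase lies 12.5 kcal/mol above the minimum at the reactant end of the path; C6-C2 measures 2.18 Å (bond order 0.11), C6-C9 measures 1.64 Å (0.81).

Where does the transition state lie on this path? The transition state lies at 51% of the stretch of the path in which the bonds change.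

How high does it stand? The calculation finds a barrier that comes to 23.5 kcal/mol in electronic energy above the minimum at the reactant end of the path at B3LYP-D3(BJ)/def2-SVP in the gas phase. Beside it stands a barrier that comes to 27.1 kcal/mol in electronic energy above the minimum at the reactant end of the path at ωB97M-V/def2-TZVP//B3LYP-D3(BJ)/def2-SVP in the gas phase.

How far have the bond changes come at the transition state? Judged by how far the bond changes have come at the transition state, 48% on average (under 40% early, over 60% late), the transition state is central; the per cent of the stretch says where it lies on the way, which is another measure. The path has a single stage.

Beyond the transition state, the atoms to look at remain C6, C2 and C9. 98% of the way along the stretch of the path in which the bonds change, the electronic energy at B3LYP-D3(BJ)/def2-SVP in the gas phase lies 2.6 kcal/mol above the minimum at the reactant end of the path; C6-C2 measures 1.56 Å (bond order 0.89), C6-C9 measures 2.30 Å (0.06). The path goes on beyond the point at 98% of that stretch: the energy there is still 7.6 kcal/mol above the minimum at the product end of the path. The computed step has a -5.0 kcal/mol reaction energy in electronic energy between the minima at the two ends of the path at B3LYP-D3(BJ)/def2-SVP in the gas phase.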